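`[H]/N=[C:3](\C)[C@@H:6](C)[C:8](N)=[O:7]`

Let us draw the ring of atoms in which the bonds change: C3, C6, C8 and O7, a ring of four reacting atoms at the saddle point. We start from `[H]/N=[C:3](\C)[C@@H:6](C)[C:8](N)=[O:7]`. The imine carbon C3 is bonded to C6, the carbon that carries a methyl group and a hydrogen. C6 in turn is bonded to the amide carbon C8, and C8 holds O7 by a double bond. The product we write as `[H]/N=[C:3](\C)[O:7]/[C:8](N)=[CH:6]\C`. There the imine carbon hangs on oxygen. So the whole imidoyl group migrates from carbon to oxygen across the amide carbon. We go through it bond by bond. C3-O7 forms. C6-C3 breaks. C6-C8 rises to a double bond. C8-O7 drops to a single bond. The nitrogen atoms and the methyl groups keep their neighbours throughout.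

Now the questions for the board. How high is the barrier of such a migration? What does it cost to trade the amide for the product as drawn? And how does the number for the barrier differ when we take other levels on the same optimised structures?

We fix our convention: unless something else is named, an energy here is an electronic energy at B3LYP-D3(BJ)/def2-SVP in the gas phase, and a barrier is counted from the minimum at the reactant end of the path. For the climb itself, the calculation finds an 81.3 kcal/mol barrier in electronic energy above the minimum at the reactant end of the path at B3LYP-D3(BJ)/def2-SVP in the gas phase. Across the step, from one minimum to the other, we write a 24.4 kcal/mol reaction energy in electronic energy between the minima at the two ends of the path at B3LYP-D3(BJ)/def2-SVP in the gas phase.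

Now we turn to the next level on our board. This single point yields an 81.0 kcal/mol barrier in electronic energy above the minimum at the reactant end of the path at B3LYP/def2-SVP//B3LYP-D3(BJ)/def2-SVP in the gas phase. Beside it we note that at B3LYP-D3(BJ)/def2-SVP, in electronic energy, the D3(BJ) dispersion term moves the barrier, counted from the minimum at the reactant end of the path, by 0.3 kcal/mol, which counts as about the same. The energy of the step then comes out as a 22.3 kcal/mol reaction energy in electronic energy between the minima at the two ends of the path at B3LYP/def2-SVP//B3LYP-D3(BJ)/def2-SVP in the gas phase.

The remaining level on our board gives an 82.2 kcal/mol barrier in electronic energy above the minimum at the reactant end of the path at ωB97M-V/def2-TZVP//B3LYP-D3(BJ)/def2-SVP in the gas phase. For the step as a whole it has a 24.9 kcal/mol reaction energy in electronic energy between the minima at the two ends of the path at ωB97M-V/def2-TZVP//B3LYP-D3(BJ)/def2-SVP in the gas phase. And against the level of the geometry, going from B3LYP-D3(BJ)/def2-SVP to ωB97M-V/def2-TZVP//B3LYP-D3(BJ)/def2-SVP, in electronic energy in the gas phase, moves the barrier, counted from the minimum at the reactant end of the path, by 0.9 kcal/mol, which counts as about the same.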